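Take nothing on trust, and begin with what the drawing shows. The step as drawn is `C[CH:7]1[C:6](=O)[CH2:4]1>>C[CH2:7][CH:4]=[C:6]=O`. The reactant is a three-membered carbon ring: C6 carries the carbonyl oxygen, C7 carries a methyl group and one hydrogen, and C4 carries two hydrogens, one of them H4. In the product that ring is gone, and an open chain runs from the methyl group through C7 and C4 to C6, which keeps its oxygen.

What has to change? The C7-H4 bond forms, the C4-H4 bond breaks, the C7-C6 bond breaks, and C4-C6 rises to a double bond. At the saddle point the reacting atoms form a ring of four atoms. That saddle point and the minima on both sides were optimised at B3LYP-D3(BJ)/def2-SVP, and every other level here is a single point on those structures.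

Two things are open. How high is the barrier, and what energy separates the two ends of the path? A further question comes with them: how far do these numbers differ from level to level? What follows is electronic energy at B3LYP-D3(BJ)/def2-SVP in the gas phase wherever nothing else is named, with each barrier counted from the minimum at the reactant end of the path. The calculation arrives at a barrier in electronic energy above the minimum at the reactant end of the path at B3LYP-D3(BJ)/def2-SVP in the gas phase that comes to 55.8 kcal/mol. For the step as a whole it has a reaction energy of -18.4 kcal/mol in electronic energy between the minima at the two ends of the path at B3LYP-D3(BJ)/def2-SVP in the gas phase.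

Those numbers belong to one level, and a sceptic asks for another. What does M06-2X/def2-TZVP make of these structures? Its single points yield a barrier in electronic energy above the minimum at the reactant end of the path at M06-2X/def2-TZVP//B3LYP-D3(BJ)/def2-SVP in the gas phase that comes to 56.0 kcal/mol. The two ends of the step are separated by a reaction energy of -17.8 kcal/mol in electronic energy between the minima at the two ends of the path at M06-2X/def2-TZVP//B3LYP-D3(BJ)/def2-SVP in the gas phase. How large is the shift in the barrier? Set against B3LYP-D3(BJ)/def2-SVP, M06-2X/def2-TZVP//B3LYP-D3(BJ)/def2-SVP moves the barrier, counted from the minimum at the reactant end of the path, by 0.2 kcal/mol, which counts as about the same, both in electronic energy in the gas phase.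

One more level remains to be questioned. Its single points on the structures yield a barrier in electronic energy above the minimum at the reactant end of the path at ωB97M-V/def2-TZVP//B3LYP-D3(BJ)/def2-SVP in the gas phase that comes to 54.3 kcal/mol. For the step as a whole they come with a reaction energy of -18.0 kcal/mol in electronic energy between the minima at the two ends of the path at ωB97M-V/def2-TZVP//B3LYP-D3(BJ)/def2-SVP in the gas phase. And the shift in this case? Set against B3LYP-D3(BJ)/def2-SVP, ωB97M-V/def2-TZVP//B3LYP-D3(BJ)/def2-SVP lowers the barrier, counted from the minimum at the reactant end of the path, by 1.5 kcal/mol, both in electronic energy in the gas phase.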